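The two reactants are `O=[C:7]=[O:5]` and `C=N[NH:3][NH2:4]`. In the first, C7 stands between two oxygen atoms, of which O5 takes part in the reaction. In the second, N3 and N4 are neighbours joined by a single bond. N3 bears H3 and, on its other side, the nitrogen of a methyleneimine group; N4 is a terminal amino nitrogen and bears H4. The products are `O=[CH:7][OH:5]` and `[H]/[N:4]=[N:3]/N=C`. Reading the two sides against each other, two hydrogen atoms pass from one molecule to the other. H3-N3 breaks and C7-H3 forms. H4-N4 breaks and O5-H4 forms. N3-N4 rises to a double bond, and C7-O5 drops to a single bond. The reacting atoms C7, H3, N3, N4, H4 and O5 close a ring of six atoms at the transition state.

From the structures alone, the forecaster reasoned that the two transfers would differ in character. It thought that H4 would move as a proton onto oxygen, while H3 would have to travel with its electron pair onto carbon. The forecaster judged the second transfer to be the hard part, since it thought the carbon would be a reluctant acceptor and the nitrogen would hold its electrons tightly. The forecaster expected some help from the methyleneimine group next to N3, but it held that the carbon dioxide would still have to be bent in the ring, and on this reasoning it set its guess for the barrier. Within the transfer of H3, the old bond to nitrogen should already be stretched before the new bond to carbon gained strength, the forecaster argued. It assumed that the energy of reaction would be small, so the transition state should lie midway. The forecaster expected a single passage with no resting place on the way.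

Two conventions are needed to follow the path: unless something else is named, an energy here is an electronic energy at B3LYP-D3(BJ)/def2-SVP in the gas phase, and a barrier is counted from the complex of the two partners, and by bond order is meant the Wiberg bond order in the IAO basis. The place to look at near the reactant end is the pair of hydrogen atoms and their four contacts: at 25% of the stretch of the path in which the bonds change the electronic energy at B3LYP-D3(BJ)/def2-SVP in the gas phase is 36.4 kcal/mol above the complex of the two partners, with C7-H3 at 1.76 Å (bond order 0.09), O5-H4 at 1.68 Å (0.08), H3-N3 at 1.07 Å (0.81), H4-N4 at 1.02 Å (0.83). What to look at next is how each hydrogen stands between its old and its new partner at the top of the profile: at 65% of that stretch the energy is 60.6 kcal/mol, with C7-H3 at 1.22 Å (bond order 0.64), O5-H4 at 1.40 Å (0.28), H3-N3 at 1.61 Å (0.25), H4-N4 at 1.14 Å (0.61). This point is the saddle point, for which the calculation gives a barrier of 60.6 kcal/mol in electronic energy above the complex of the two partners at B3LYP-D3(BJ)/def2-SVP in the gas phase. On the same geometry the calculation also gives a barrier of 71.6 kcal/mol in electronic energy above the complex of the two partners at ωB97M-V/def2-TZVP//B3LYP-D3(BJ)/def2-SVP in the gas phase. As for the height, the blind forecast of 31.0 kcal/mol for the barrier in electronic energy above the complex of the two partners at B3LYP-D3(BJ)/def2-SVP in the gas phase came out 29.6 kcal/mol too low.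

Where does the transition state lie between the two ends? On this question, the blind forecast that the transition state would be central holds: judged by how far the bond changes have come, the transition state is central. Do the two hydrogen atoms travel side by side? According to the calculation, along the path C7-H3 changes before O5-H4, and along the path H3-N3 changes before H4-N4. For the two bonds of H3 themselves, the blind forecast that H3-N3 would change before C7-H3 along the path stays open: the calculation does not settle it. On the shape of the profile, the forecast that the path would run in one stage holds: along the path the bonds change in one stage.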